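At the saddle point the reacting atoms form a ring of five atoms, and the labels of this reaction mark them: `c1csc([C:2]#[N+:7][O-:6])c1.NC(=O)[CH:3]=[CH2:1]>>NC(=O)[C@@H:3]1[O:6][N:7]=[C:2](c2cccs2)[CH2:1]1`. C2, N7 and O6 belong to one molecule, C1 and C3 to the other.

As drawn, from left to right, this step is a 1,3-dipolar cycloaddition of a nitrile oxide to an alkene.

What has to change in the structures? Two bonds form, C2-C1 and O6-C3. C1-C3 drops to a single bond. C2-N7 is drawn triple on the left and double on the right. C2 carries the sulfur ring on both sides of the arrow, and C3 carries the amide group.

Where was the saddle point found, and what shape does it have? The search ran at B3LYP-D3(BJ)/def2-SVP, and the minima on both sides were optimised there as well. The saddle point is s-cis: the oxygen of the non-reacting carbonyl group on C3 stands on the same side of its bond to C3 as the double bond C1-C3. The levels ωB97M-V/def2-TZVP and ωB97X-D/def2-TZVP are single points on those structures.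

Two questions are open now. How far does the barrier differ from level to level, and how high is it at each? The setting, unless another is named: electronic energy, B3LYP-D3(BJ)/def2-SVP, the gas phase, with a barrier measured from the separated molecules.

Take the shifts in turn, beginning with the first single point. From B3LYP-D3(BJ)/def2-SVP to ωB97M-V/def2-TZVP//B3LYP-D3(BJ)/def2-SVP the barrier, counted from the separated molecules, rises by 4.3 kcal/mol; both barriers are in electronic energy in the gas phase.

The second single point is the next to ask about. From B3LYP-D3(BJ)/def2-SVP to ωB97X-D/def2-TZVP//B3LYP-D3(BJ)/def2-SVP the barrier, counted from the separated molecules, rises by 6.4 kcal/mol; both barriers are in electronic energy in the gas phase.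

How high does the saddle point stand, then, on each count? The calculation opens with a barrier that comes to 5.4 kcal/mol above the separated molecules, in electronic energy at B3LYP-D3(BJ)/def2-SVP in the gas phase. The first single point brings a barrier that comes to 9.7 kcal/mol above the separated molecules, in electronic energy at ωB97M-V/def2-TZVP//B3LYP-D3(BJ)/def2-SVP in the gas phase. The second single point brings a barrier that comes to 11.8 kcal/mol above the separated molecules, in electronic energy at ωB97X-D/def2-TZVP//B3LYP-D3(BJ)/def2-SVP in the gas phase.

One question remains: what separates the two ends of the step, the two reactants and the product? The optimisation's own level gives a reaction energy that comes to -47.3 kcal/mol between the separate, relaxed molecules of the two sides, in electronic energy at B3LYP-D3(BJ)/def2-SVP in the gas phase. The first single point gives a reaction energy that comes to -54.4 kcal/mol between the separate, relaxed molecules of the two sides, in electronic energy at ωB97M-V/def2-TZVP//B3LYP-D3(BJ)/def2-SVP in the gas phase. The second gives a reaction energy that comes to -49.5 kcal/mol between the separate, relaxed molecules of the two sides, in electronic energy at ωB97X-D/def2-TZVP//B3LYP-D3(BJ)/def2-SVP in the gas phase.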